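What happens in the step `CS[C:8]([O:9][CH2:6][C:1](c1ncco1)=[CH2:2])=[S:3]>>CS[C:8](=[O:9])[S:3][CH2:2][C:1](c1ncco1)=[CH2:6]`, and what barrier does the calculation give for it? The bond S3-C2 has to be made and the bond O9-C6 has to be broken. The step drawn here, read from left to right, is a concerted [3,3] rearrangement of an O-allylic thiono compound to the S-allylic thiolo compound. In the reactant, C8 bears S3 by a double bond, O9 by a single bond, and a methylthio group. O9 leads on to the methylene carbon C6, which is joined to C1. C1 carries a double bond to the terminal methylene carbon C2 and also bears an oxazole ring, attached through the ring carbon that lies between the ring nitrogen and the ring oxygen. On the way to the product, C8-O9 rises to a double bond, S3-C8 drops to a single bond, C1-C2 drops to a single bond, and C6-C1 rises to a double bond. The product is new in three places: C8 is now a carbonyl carbon, S3 bears the methylene carbon C2, and C6 is the terminal methylene carbon of the alkene. At the saddle point the reacting atoms form a ring of six atoms in a boat shape.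

Geometries from B3LYP-D3(BJ)/def2-SVP; on them electronic energies in the gas phase, barriers from the reactant at its lowest located minimum. At B3LYP-D3(BJ)/def2-SVP this step's barrier is 23.2 kcal/mol, at B3LYP-D3(BJ)/def2-TZVP 22.5 kcal/mol: a move by -0.7 kcal/mol. Its class, 201 steps computed alike, has a median of -1.4 kcal/mol for that change, with eight of ten from -2.1 kcal/mol to -0.8 kcal/mol: this step lies over the upper end of that span. What carries over to a next step computed alike is the barrier at B3LYP-D3(BJ)/def2-SVP plus the class's median, with an allowance of 0.7 kcal/mol, as an estimate of the barrier at B3LYP-D3(BJ)/def2-TZVP: eight of ten or more of the counted steps lay inside. With nothing added this step's barriers at B3LYP-D3(BJ)/def2-SVP and at B3LYP-D3(BJ)/def2-TZVP lie 0.7 kcal/mol apart; with the median added the sum reads 21.8 kcal/mol and misses by 0.7 kcal/mol: within the allowance; that allowance is the span's longer side from the median: a step can lie beyond the end nearer the median and within the allowance. This step belongs to the 201 steps counted.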